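Look at the drawn reaction and ask which groups sit on or next to the reacting atoms: `C[c:5]1[cH:7][cH:1]c(=O)o[cH:8]1.CN(C)C(=O)[C:4]#[CH:9]>>CN(C)C(=O)[C:4]1=[CH:9][C@@H:1]2C(=O)O[C@H:8]1[C:5](C)=[CH:7]2`. The left-hand partner, `C[c:5]1[cH:7][cH:1]c(=O)o[cH:8]1`, is a six-membered ring that holds one oxygen and a carbonyl carbon side by side. C1 stands next to that carbonyl carbon and carries a hydrogen. C8 stands next to the ring oxygen and carries a hydrogen too. C5, the neighbour of C8, bears the methyl group, and C7 is the hydrogen-bearing carbon between C5 and C1. In the other partner, `[CH:9]#[C:4]C(=O)N(C)C`, C4 bears the dimethylamide group through its carbonyl carbon, and C9 is the terminal alkyne carbon with its hydrogen.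

What has to change to reach the product, `C[C:5]1=[CH:7][C@@H:1]2[CH:9]=[C:4](C(=O)N(C)C)[C@H:8]1OC2=O`? In that structure C9 is bonded to C1 and C4 is bonded to C8, so two bonds form, C1-C9 and C8-C4, in the same step. Which end of the triple bond goes where? The amide-bearing C4 joins the carbon beside the ring oxygen, and the terminal C9 joins the carbon beside the carbonyl group.

And the remaining bonds? The ring as drawn has double bonds at C1-C7 and C5-C8, with a single bond at C7-C5 between them. C1-C7 and C5-C8 each drop to a single bond, C7-C5 rises to a double bond, and C9-C4 goes from triple to double. What ring do you get? A new six-membered carbon ring runs through C1, C9, C4, C8, C5 and C7, and the carbonyl carbon and the oxygen span C1 and C8 as a bridge.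

How high is the saddle point on the way there? No structure was relaxed in a solvent: each number there rests on single points at the gas-phase geometries and is set against the gas phase; energies are electronic, at B3LYP-D3(BJ)/def2-SVP, the barrier counted from the complex of the two partners; 0.5 kcal/mol or less counts as about the same. For this step the calculation finds a barrier of 25.1 kcal/mol in the gas phase. In the conductor-like model acetonitrile lowers the barrier by 0.9 kcal/mol and toluene lowers it by 0.5 kcal/mol: the second counts as about the same as in the gas phase. In SMD acetonitrile lowers the barrier by 1.2 kcal/mol and toluene lowers it by 1.0 kcal/mol. Which of the two continuum models is used, the conductor-like one or SMD, moves the barrier by no more than 0.5 kcal/mol for either solvent. By charge is meant the IAO charge. The labelled atoms are the ring carbons C1, C7, C5 and C8 and the alkyne carbons C4 and C9: at them C1-C9 and C8-C4 form, C1-C7 and C5-C8 drop to single bonds, C7-C5 rises to a double bond, and C9-C4 goes from triple to double. The labelled atoms bear about as much charge, whatever its sign, at the transition state as at the reactant end of the path. In every 100 steps computed alike whose labelled atoms bear about as much charge, signs aside, at the transition state, acetonitrile in the conductor-like model lowers the barrier in 46, raises it in 18 and leaves it about the same in 36: this step belongs to the 46 with the lower barrier; in SMD acetonitrile lowers this step's barrier.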